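Let us put the step on the board and stay with the drawing for a while: `C[C:3]#[N+:2][S-:7].C[C:9]1=[CH:6]CCCC1=O>>C[C:3]1=[N:2][S:7][C@@H:6]2CCCC(=O)[C@:9]12C`. Take the sulfur-bearing partner. C3 carries a methyl group and is drawn with a triple bond to N2. N2 bears the formal positive charge. S7, bonded to N2, bears the formal negative charge. The other partner is a six-membered ring ketone with one carbon-carbon double bond in the ring. The atoms of that double bond are C9 and C6. C9 carries a methyl group and stands next to the ketone carbon, while C6 carries one hydrogen and is joined to a ring methylene group.

Now the right-hand side. Two bonds form, C3-C9 and S7-C6. C9-C6 drops to a single bond. C3-N2 is drawn triple on the left and double on the right, and the formal charges on N2 and S7 are gone. The product as drawn holds a five-membered ring fused to the six-membered ring. Going around the new ring we meet C3, N2, S7, C6 and C9. C9 now carries its methyl group, the ketone carbon, C6 and C3. The ketone group is drawn the same on both sides.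

The step drawn here, read from left to right, is a 1,3-dipolar cycloaddition of a nitrile sulfide to an alkene.

We need a convention for the energies: barriers are counted from the complex of the two partners; unless something else is named they are given in electronic energy, in the gas phase, at B3LYP-D3(BJ)/def2-SVP. And for the bonds, bond orders are Wiberg bond orders in the IAO basis.

Now we walk the path. Where does the transition state lie? The transition state lies at 45% of the stretch of the path in which the bonds change. Judged by how far the bond changes have come, the transition state is early. What do C3-C9 and S7-C6 look like at that point? 45% into the stretch of the path in which the bonds change, the electronic energy at B3LYP-D3(BJ)/def2-SVP in the gas phase stands at 13.0 kcal/mol above the complex of the two partners; C3-C9 is 2.29 Å long (bond order 0.26), S7-C6 is 2.51 Å long (0.38). How high is the climb? We are looking at a barrier in electronic energy above the complex of the two partners at B3LYP-D3(BJ)/def2-SVP in the gas phase that comes to 13.0 kcal/mol. Beside it, the calculation gives a barrier in electronic energy above the complex of the two partners at ωB97M-V/def2-TZVP//B3LYP-D3(BJ)/def2-SVP in the gas phase that comes to 14.9 kcal/mol.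

In how many stages do the bonds change? Along the path the bonds change in one stage. And where on the path does each new bond reach its midpoint? C3-C9 is half changed at 60% of the stretch of the path in which the bonds change, and S7-C6 is half changed at 53% of that stretch.

Our eye goes back to C3-C9 and S7-C6 at the last point we take. 96% into the stretch of the path in which the bonds change, the electronic energy at B3LYP-D3(BJ)/def2-SVP in the gas phase stands at 15.6 kcal/mol below the complex of the two partners; C3-C9 is 1.64 Å long (bond order 0.87), S7-C6 is 2.06 Å long (0.87). The point at 96% of that stretch is not the path's end: its energy stands 9.0 kcal/mol above the minimum at the product end of the path. The step as a whole carries a -24.6 kcal/mol reaction energy in electronic energy between the minima at the two ends of the path at B3LYP-D3(BJ)/def2-SVP in the gas phase. This step's reaction energy is better taken from ωB97M-V/def2-TZVP, which on the same geometries gives -34.9 kcal/mol.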